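I start with the drawing. `COC(=O)[c:7]1nc[cH:3][n:8][n:4]1.COCC[C:5]#[CH:1]>>COCC[c:5]1[cH:3]cn[c:7](C(=O)OC)[cH:1]1.[N:8]#[N:4]` is the whole change. In the first reactant, `COC(=O)[c:7]1nc[cH:3][n:8][n:4]1`, I count a six-membered ring with three nitrogens. C7 carries the ester group and has N4 as one ring neighbour. The other ring neighbour of C7 is the unlabelled nitrogen. C3 carries a hydrogen and has N8 as a ring neighbour. N4 and N8 are bonded to each other. C7 and C3 stand opposite each other in the ring. In the second reactant, `COCC[C:5]#[CH:1]`, C5 carries the chain with the methoxy end, and C1 carries a hydrogen.

Now I read the changes. C7-C1 forms and C3-C5 forms. C7-N4 breaks and N8-C3 breaks. N4 and N8 therefore leave the ring as `N#N`. What remains is `COCC[c:5]1[cH:3]cn[c:7](C(=O)OC)[cH:1]1`, a new six-membered ring of C1, C5, C3, C7, the unlabelled nitrogen and the carbon beside it. The ester group stays on C7, the chain stays on C5, and C1 and C3 each keep their hydrogen.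

Two questions are open. Does the path stop anywhere between the two ends? How high is the saddle point, and what becomes of that height as I change the kind of energy?

As drawn, from left to right, this step is a Diels-Alder reaction of a triazine or pyridazine with an alkyne in which dinitrogen leaves in the same kinetic step. From the saddle point the path followed at this level leads down to the aromatic ring and dinitrogen and passes the bicyclic adduct's geometry without stopping at a minimum.

I fix the convention now: here the level is ωB97M-V/def2-TZVP//B3LYP-D3(BJ)/def2-SVP in the gas phase, energies are told in electronic energy and a barrier is measured from the separated molecules, save where something else is named. The saddle point presents a 23.0 kcal/mol barrier above the separated molecules, in electronic energy at ωB97M-V/def2-TZVP//B3LYP-D3(BJ)/def2-SVP in the gas phase. That is my baseline, and I move away from it one term at a time.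

Zero-point energy is the vibrational energy that a molecule keeps even in its lowest vibrational state. With that term in, I have a 23.8 kcal/mol barrier above the separated molecules, in electronic energy with zero-point energy at ωB97M-V/def2-TZVP//B3LYP-D3(BJ)/def2-SVP in the gas phase. Next I write down a 23.2 kcal/mol barrier above the separated molecules, in enthalpy at ωB97M-V/def2-TZVP//B3LYP-D3(BJ)/def2-SVP in the gas phase. The calculation then gives a 36.6 kcal/mol barrier above the separated molecules, in free energy (harmonic, 1 atm) at ωB97M-V/def2-TZVP//B3LYP-D3(BJ)/def2-SVP in the gas phase. The low modes come next. Their treatment after Grimme yields a 37.8 kcal/mol barrier above the separated molecules, in free energy (low modes after Grimme, 1 atm) at ωB97M-V/def2-TZVP//B3LYP-D3(BJ)/def2-SVP in the gas phase. The standard state is the last thing I change. With harmonic modes I get a 34.8 kcal/mol barrier above the separated molecules, in free energy (harmonic, 1 M) at ωB97M-V/def2-TZVP//B3LYP-D3(BJ)/def2-SVP in the gas phase. With the low modes after Grimme I get a 35.9 kcal/mol barrier above the separated molecules, in free energy (low modes after Grimme, 1 M) at ωB97M-V/def2-TZVP//B3LYP-D3(BJ)/def2-SVP in the gas phase.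

That leaves the place where the step leads. The step has a -102.9 kcal/mol reaction energy between the minima at the two ends of the path, in electronic energy at ωB97M-V/def2-TZVP//B3LYP-D3(BJ)/def2-SVP in the gas phase. It also has a -99.7 kcal/mol reaction energy between the minima at the two ends of the path, in electronic energy at B3LYP-D3(BJ)/def2-SVP in the gas phase.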